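Two molecules stand on the board, the same two for every path we draw: `CC[C:3]#[N+:9][O-:10]` and `O=C1C=CC(=O)[CH:8]=[C:5]1Cl`. The chain carries C3, N9 and O10 in a row, and its two ends, C3 and O10, each have to find a ring carbon. The six-membered ring offers two carbon-carbon double bonds, and each can be approached in two orientations, so we count four paths.

In this labelling, C5 bears the chlorine and C8 a hydrogen. On path 3, C3-C5 and O10-C8 form; on path 4 the orientation reverses, and C3-C8 and O10-C5 form. Either way C5-C8 drops to a single bond and C3-N9 drops to a double bond. The other double bond we label through `O=C1C=C(Cl)C(=O)[CH:2]=[CH:1]1`, where C1 and C2 each bear a hydrogen. On path 1, C3-C1 and O10-C2 form; on path 2, C3-C2 and O10-C1 form. Either way C1-C2 drops to a single bond and C3-N9 drops to a double bond. At every transition state the reacting atoms form a ring of five atoms.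

So the questions are plain. How far has each new bond come at its transition state? What charge do the two ring carbons carry there? How high does each barrier stand, and do the choice of double bond and the orientation show up in it?

One convention before we read the bonds: charges are IAO charges and bond orders are Wiberg bond orders in the IAO basis, at B3LYP-D3(BJ)/def2-SVP.

We begin with path 3. C3-C5 stands at 36% of its change in bond order at the transition state of path 3, and O10-C8 stands at 32% of its change in bond order. The two ring carbons hold -0.08 e on C5 and -0.13 e on C8. Now the height of this point. What follows is electronic energy at ωB97M-V/def2-TZVP on geometries from B3LYP-D3(BJ)/def2-SVP in the gas phase wherever nothing else is named, with each barrier counted from the separated molecules. The calculation assigns this transition state a barrier of 9.5 kcal/mol in electronic energy above the separated molecules at ωB97M-V/def2-TZVP//B3LYP-D3(BJ)/def2-SVP in the gas phase on path 3.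

Path 1 comes next, on the other double bond. C3-C1 stands at 35% of its change in bond order at the transition state of path 1, and O10-C2 stands at 27% of its change in bond order. The two ring carbons hold -0.20 e on C1 and -0.13 e on C2. The climb here comes to a barrier of 6.8 kcal/mol in electronic energy above the separated molecules at ωB97M-V/def2-TZVP//B3LYP-D3(BJ)/def2-SVP in the gas phase on path 1.

Back on the chlorinated double bond, O10 now heads for the carbon bearing chlorine. C3-C8 stands at 36% of its change in bond order at the transition state of path 4, and O10-C5 stands at 21% of its change in bond order. The two ring carbons hold -0.20 e on C8 and -0.02 e on C5. This path shows a barrier of 7.8 kcal/mol in electronic energy above the separated molecules at ωB97M-V/def2-TZVP//B3LYP-D3(BJ)/def2-SVP in the gas phase on path 4.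

That leaves path 2. C3-C2 stands at 34% of its change in bond order at the transition state of path 2, and O10-C1 stands at 29% of its change in bond order. The two ring carbons hold -0.20 e on C2 and -0.13 e on C1. In the calculation this path has a barrier of 6.4 kcal/mol in electronic energy above the separated molecules at ωB97M-V/def2-TZVP//B3LYP-D3(BJ)/def2-SVP in the gas phase on path 2.

Now we set the four side by side. The highest barrier in electronic energy above the separated molecules at ωB97M-V/def2-TZVP//B3LYP-D3(BJ)/def2-SVP in the gas phase in the series is 9.5 kcal/mol, on path 3. Setting path 4 beside path 2, the barrier in electronic energy above the separated molecules at ωB97M-V/def2-TZVP//B3LYP-D3(BJ)/def2-SVP in the gas phase on path 4, 7.8 kcal/mol, is higher than that on path 2, 6.4 kcal/mol. And the two orientations on C1-C2? The barrier in electronic energy above the separated molecules at ωB97M-V/def2-TZVP//B3LYP-D3(BJ)/def2-SVP in the gas phase of path 2 and that of path 1 lie 0.4 kcal/mol apart, which counts as about the same. Path 2 and path 1 lie too close to name a winner.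

Where do the transition states sit along their paths? The transition state is early in all four paths. For the two new bonds on path 4, at the transition state of path 4, C3-C8 is further along than O10-C5. And the products? In rising order of the reaction energy in electronic energy between the separate, relaxed molecules of the two sides at ωB97M-V/def2-TZVP//B3LYP-D3(BJ)/def2-SVP in the gas phase: path 4, -44.0 kcal/mol; path 1, -42.0 kcal/mol, and path 2, -41.6 kcal/mol, about the same; path 3, -38.8 kcal/mol.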